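`CO[C:9]1=[N:2][C@H:7](c2cccc(Cl)c2)[CH2:3]1`

Four atoms carry this step, and their substituents differ. C9 bears a methoxy group through its oxygen and is joined to N2 by a double bond. N2 has no substituent beyond its two neighbours in the ring. C7 holds one hydrogen and a phenyl ring with a chlorine meta to the point of attachment, while C3 is a methylene carbon with two hydrogens, placed between C7 and C9. The step as drawn is `CO[C:9]1=[N:2][C@H:7](c2cccc(Cl)c2)[CH2:3]1>>CO[C:9](/[N:2]=[CH:7]/c1cccc(Cl)c1)=[CH2:3]`. The reactant contains a ring of four atoms, three carbons and one nitrogen, with one double bond inside it. The product has no such ring, so the ring has to open. Comparing the two sides shows where: C3 and C7 are bonded in the reactant and unconnected in the product, so C3-C7 breaks. The other three ring connections, C3-C9, C9-N2 and N2-C7, remain. What was a ring becomes an open chain running C3, C9, N2, C7, with a double bond at each end and a single bond in the middle. The methoxy group stays on C9 and the aryl group stays on C7. The hydrogens stay in place as well: C3 keeps two and C7 keeps one, so no hydrogen moves. Reactant and product have the same formula, and the step is an isomerisation of one molecule with no partner. C7 is a stereocentre in the reactant, with hydrogen, the aryl group, N2 and C3 as four different neighbours. In the product C7 has three neighbours, and the stereocentre is gone. The product is drawn with C9 and the aryl group on opposite sides of the double bond at C7, and C3 ends up as a methylene end on the double bond at C9.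

No structure was relaxed in a solvent: each number there rests on single points at the gas-phase geometries and is set against the gas phase; energies are electronic, at B3LYP-D3(BJ)/def2-SVP, the barrier counted from the minimum at the reactant end of the path; 0.5 kcal/mol or less counts as about the same. The calculation assigns this ring opening a barrier of 29.0 kcal/mol in the gas phase. The conductor-like model raises the barrier by 0.8 kcal/mol in acetonitrile and raises it by 0.4 kcal/mol in toluene: the second counts as about the same as in the gas phase. SMD raises the barrier by 1.6 kcal/mol in acetonitrile and raises it by 1.1 kcal/mol in toluene. Between the conductor-like model and SMD the barrier differs most for acetonitrile: by 0.8 kcal/mol, SMD's being the higher. Charges are IAO charges. The labelled atoms are the ring atoms as drawn, N2, C3, C7 and C9, and at them C3-C7 breaks, C3-C9 rises to a double bond, N2-C7 rises to a double bond and C9-N2 drops to a single bond. Signs aside, the labelled atoms bear 0.11 e more charge at the transition state than at the reactant end of the path. Of every 100 steps computed alike whose labelled atoms bear over 0.10 e more charge, signs aside, at the transition state, acetonitrile in the conductor-like model lowers the barrier in 64, leaves it about the same in 21 and raises it in 15: this step is one of the 15 with the higher barrier; in SMD acetonitrile raises this step's barrier.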